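`O=C1CC[N+:2](=[CH2:3])[N-:6]1.FC(F)(F)[C:4]#[CH:9]>>O=C1CC[N:2]2[CH2:3][C:4](C(F)(F)F)=[CH:9][N:6]12`

`O=C1CC[N+:2](=[CH2:3])[N-:6]1.CCO[C:4]#[CH:9]>>CCO[C:4]1=[CH:9][N:6]2C(=O)CC[N:2]2[CH2:3]1`

As drawn, from left to right, either reaction is a 1,3-dipolar cycloaddition of an azomethine imine to an alkyne.

The two reactions differ at one position: the group on C4 of the alkyne is a trifluoromethyl group in the trifluoromethyl member and an ethoxy group in the ethoxy member. The azomethine imine, common to both, is a five-membered ring with a carbonyl group next to N6. N2 carries the positive formal charge and a double bond to the methylene carbon C3, and N6 carries the negative formal charge. The alkyne has the triple bond C4-C9, and C9 bears a hydrogen. In each member two bonds form, C3-C4 and N6-C9, and none breaks. C3-N2 drops to a single bond, and C4-C9 is a double bond in the product. The varied group stands on C4, an atom that gains a bond; the trifluoromethyl group is attached through its carbon, the ethoxy group through its oxygen. Each product is neutral and has two five-membered rings that share the bond between the two nitrogen atoms: the ring of the azomethine imine and a new ring of N2, C3, C4, C9 and N6.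

Two barriers that lie 1.0 kcal/mol or less apart count as too close to call; for either member a barrier is the height above the separated molecules; every barrier below is an electronic energy in the gas phase; each structure is the one optimised at B3LYP-D3(BJ)/def2-SVP, whatever the level of its energy. The trifluoromethyl member comes to a barrier of 4.5 kcal/mol at M06-2X/def2-TZVP, the ethoxy member to one of 11.5 kcal/mol: the trifluoromethyl member has the lower barrier, by 7.0 kcal/mol. At ωB97M-V/def2-TZVP the calculation gives 3.7 kcal/mol for the trifluoromethyl member and 10.1 kcal/mol for the ethoxy member; the gap is 6.4 kcal/mol, and the lower barrier is the trifluoromethyl member's. Going from M06-2X/def2-TZVP to ωB97M-V/def2-TZVP, the barrier of the trifluoromethyl member moves by -0.8 kcal/mol, that of the ethoxy member by -1.4 kcal/mol; taken as the ethoxy member's barrier less the trifluoromethyl member's, the gap is +7.0 kcal/mol at M06-2X/def2-TZVP and +6.4 kcal/mol at ωB97M-V/def2-TZVP, a move of 0.6 kcal/mol. With 158 pairs of 167 reactions of this class counted, by size, the median move is 1.0 kcal/mol for a barrier and 0.2 kcal/mol for a gap, and eight gaps of ten move by 0.3 kcal/mol or less; 119 of the pairs have a gap that is called at M06-2X/def2-TZVP: at ωB97M-V/def2-TZVP the order is kept in 119 of these, turned round in none and too close to call in none; this pair is among those counted. Turning to a further pair of the class, take the gap at M06-2X/def2-TZVP as the estimate of the gap at ωB97M-V/def2-TZVP, usually to within 0.3 kcal/mol; a single barrier is another matter: its median move, 1.0 kcal/mol, is at least twice the gap's, 0.2 kcal/mol; the 0.3 kcal/mol comes from the spread of the gaps' moves and says nothing of the error of either level. This pair's own move of the gap, 0.6 kcal/mol, lies beyond the 0.3 kcal/mol that covers eight cases of ten; and the order stands: the lower barrier is the trifluoromethyl member's at M06-2X/def2-TZVP and at ωB97M-V/def2-TZVP.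

How often such an estimate holds was counted on some computed cases of the class; for further cases it may hold less often.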